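`[CH:4]#[N+:2][O-:6].C[C:5](C)=[S:3]`

C4-S3 and O6-C5 have to be made, and no bond is broken outright, in `[CH:4]#[N+:2][O-:6].C[C:5](C)=[S:3]>>C[C:5]1(C)[O:6][N:2]=[CH:4][S:3]1`. As drawn, from left to right, this step is a 1,3-dipolar cycloaddition of a nitrile oxide to a thiocarbonyl group.

Trust nothing yet beyond the drawing, and read that atom by atom. In `[CH:4]#[N+:2][O-:6]`, C4 carries the hydrogen and is drawn triple to N2, N2 bears the formal positive charge, and O6 bears the formal negative charge. In `C[C:5](C)=[S:3]`, C5 carries two methyl groups and is drawn double to S3. The drawn product `C[C:5]1(C)[O:6][N:2]=[CH:4][S:3]1` is a ring of five atoms. Go round it: C5 is joined to O6, O6 to N2, N2 to C4, C4 to S3, and S3 back to C5. The formal charges are gone from it.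

Now count neighbours. C4 starts with the hydrogen and N2, and ends with S3 as a third neighbour. O6 starts with N2 alone and ends with C5 as a second neighbour. S3 starts with C5 alone and ends with C4 as well. C5 keeps its methyl groups and takes O6 as its fourth neighbour. S3-C5 drops to a single bond, C4-N2 is drawn double in the ring, and N2-O6 is drawn single on both sides. C4, N2 and O6 come from one partner, S3 and C5 from the other.

The drawing stops at connectivity; the rest has to come from the calculation. Barriers are counted from the complex of the two partners; unless something else is named they are given in electronic energy, in the gas phase, at B3LYP-D3(BJ)/def2-SVP. The bond orders are of Wiberg's kind, in the IAO basis and the charges are IAO charges.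

Where does the transition state lie? The transition state comes at 31% of the stretch of the path in which the bonds change. Look there at S3 and O6: at 31% of the stretch of the path in which the bonds change the electronic energy at B3LYP-D3(BJ)/def2-SVP in the gas phase is 8.4 kcal/mol above the complex of the two partners, with C4-S3 at 2.45 Å (bond order 0.28), O6-C5 at 2.37 Å (0.20).

And how far have the two forming bonds come in bond order at that saddle point? The two forming bonds have made 23% of their change in bond order at the transition state, on average: by that measure (under 40% early, over 60% late) it is early; where it lies on the way, in per cent of the stretch, is another measure.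

How high is the climb, asked twice over? The calculation gives an 8.4 kcal/mol barrier in electronic energy above the complex of the two partners at B3LYP-D3(BJ)/def2-SVP in the gas phase. Beside it stands a 10.8 kcal/mol barrier in electronic energy above the complex of the two partners at ωB97M-V/def2-TZVP//B3LYP-D3(BJ)/def2-SVP in the gas phase.

What then of C4-S3 and O6-C5? At 97% of the stretch of the path in which the bonds change the electronic energy at B3LYP-D3(BJ)/def2-SVP in the gas phase is 30.6 kcal/mol below the complex of the two partners, with C4-S3 at 1.81 Å (bond order 1.03), O6-C5 at 1.58 Å (0.84).

Careful: at 97% of that stretch the path is not yet at its end: the energy there lies 3.9 kcal/mol above the minimum at the product end of the path. The calculation finds a reaction energy of -34.5 kcal/mol in electronic energy between the minima at the two ends of the path at B3LYP-D3(BJ)/def2-SVP in the gas phase. With the geometries unchanged, a better level, ωB97M-V/def2-TZVP, gives this step a reaction energy of -42.8 kcal/mol.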